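Here is the step a synthetic chemist is handed: `C[C:4]1=[C:2](c2cccnc2)[CH2:1][CH:10]=[CH:9][CH2:3]1>>C[c:4]1[c:2](-c2cccnc2)[cH:1][cH:10][cH:9][cH:3]1.[H][H]`. The forecaster's first thought was that the two hydrogens on the saturated ring carbons would leave as one molecule. Those carbons are C1 and C3, across the ring from each other, with H1 on C1 and H3 on C3; the methyl group stands on C4 and the pyridyl group on C2. It reasoned that the electrons would shift around the ring in one cyclic motion, with no radical or ionic intermediate on the way. The forecaster assumed that the methyl and pyridyl groups would do little to the breaking bonds, because neither sits on a reacting carbon. It argued that the gain of an arene and a free gas molecule should pay for the step. The forecaster expected the price to lie in the two strong bonds to carbon, which would have to weaken before the new bond between the hydrogens or the arene gave much back. From that cost the forecaster inferred a figure for the barrier. At the saddle point it expected H1-C1 to be clearly stretched. The new H1-H3 bond should already be fairly short there but still longer than in free dihydrogen. With breaking and forming both partly done, the forecaster expected a central transition state.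

The step drawn here, read from left to right, is a loss of dihydrogen from a cyclohexa-1,4-diene to an arene. For the energies that come next, the level is PBE0-D3(BJ)/def2-TZVP//B3LYP-D3(BJ)/def2-SVP in the gas phase and the energies are given in free energy (low modes after Grimme, 1 atm), unless something else is named; a barrier is counted from the reactant at its lowest located minimum. Now the height of the climb. On the geometries optimised at B3LYP-D3(BJ)/def2-SVP, the saddle point's and those of the minima on both sides, the barrier in free energy (low modes after Grimme, 1 atm) above the reactant at its lowest located minimum in the gas phase comes to 41.4 kcal/mol at B3LYP-D3(BJ)/def2-SVP, 46.3 kcal/mol at B3LYP/6-31G(d), 44.0 kcal/mol at B3LYP-D3(BJ)/6-31G(d), 45.5 kcal/mol at ωB97M-V/def2-TZVP and 41.4 kcal/mol at PBE0-D3(BJ)/def2-TZVP. The blind forecast of 42.0 kcal/mol for the barrier in free energy (low modes after Grimme, 1 atm) above the reactant at its lowest located minimum at PBE0-D3(BJ)/def2-TZVP//B3LYP-D3(BJ)/def2-SVP in the gas phase was 0.6 kcal/mol too high, which counts as a hit. Over the whole step, the calculation arrives at a -11.8 kcal/mol reaction energy in free energy (low modes after Grimme, 1 atm) between the separate, relaxed molecules of the two sides at PBE0-D3(BJ)/def2-TZVP//B3LYP-D3(BJ)/def2-SVP in the gas phase. Going from the gas phase to the SMD (solvation model based on density) continuum model of acetonitrile at B3LYP-D3(BJ)/def2-SVP, in electronic energy, moves the barrier, counted from the reactant at its lowest located minimum, by 0.1 kcal/mol, which counts as about the same. Going from the gas phase to the SMD (solvation model based on density) continuum model of toluene at B3LYP-D3(BJ)/def2-SVP, in electronic energy, moves the barrier, counted from the reactant at its lowest located minimum, by 0.1 kcal/mol, which counts as about the same.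

Then the geometry. At the start of the path the bonds to be broken show H1-C1 measuring 1.11 Å at the reactant end of the path and C3-H3 measuring 1.11 Å. The saddle point carries a single imaginary frequency of 1431i cm-1. Its geometry has H1-C1 measuring 1.50 Å at the transition state. The forecast of 1.46 Å for H1-C1 was 0.04 Å too short, which counts as a hit. On the other side of the ring, H1-C1 at the transition state, 1.50 Å, and C3-H3, 1.50 Å, are about the same. The product end of the path has H1-H3 measuring 0.76 Å at the product end of the path, and the saddle point has H1-H3 measuring 1.03 Å at the transition state. The forecast of 0.98 Å for H1-H3 was 0.05 Å too short, which counts as a hit. In the motion across the saddle point, of the stretching of the three forming and breaking bonds in the imaginary mode, H1-H3 makes up 47%.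

To say how far each bond has come, one definition is needed: by bond order is meant the Wiberg bond order in the IAO basis, by charge the IAO charge, at B3LYP-D3(BJ)/def2-SVP. The three bonds in play show a bond order of 0.43 for H1-H3 at the transition state, a bond order of 0.46 for H1-C1 and a bond order of 0.46 for C3-H3. Around the ring, the two bonds drawn double in the diene show a bond order of 1.60 for C2-C4 and a bond order of 1.69 for C9-C10. The ring bonds reaching C1 show a bond order of 1.15 for C1-C2 and a bond order of 1.20 for C1-C10. Those reaching C3 show a bond order of 1.17 for C4-C3 and a bond order of 1.20 for C3-C9. Charge on the leaving hydrogen comes as H1 with a charge of 0.13 e at the reactant end of the path and H1 with a charge of 0.03 e at the transition state. On its carbon the calculation has C1 with a charge of -0.24 e at the reactant end of the path and C1 with a charge of -0.15 e at the transition state.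

The path has a single stage, and along the path C3-H3 and H1-C1 change together. H1-H3 has covered 43% of the way to its product bond order at the transition state. H1-C1 has covered 50% of the way to its product bond order, and C3-H3 has covered 51% of the way to its product bond order. On average the three forming and breaking bonds stand at 48% of their change in bond order. The blind forecast that the transition state would be central holds: the saddle point is central.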